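`O[C@:1]1([CH3:6])CN2[CH2:3][C@H:5]21`

Start with the ring of atoms in which the bonds change, and trace it with me: H6, C6, C1, C5, C3, H3, and back to H6. At the saddle point these six reacting atoms form a ring. Here is the whole step with its labels: `O[C@:1]1([CH3:6])CN2[CH2:3][C@H:5]21>>O[C:1](CN1[CH:3]=[CH:5]1)=[CH2:6].[H][H]`.

What do you read off the reactant `[CH3:6][C@@:1]1(O)CN2[CH2:3][C@H:5]21`? C1 carries the hydroxyl group and the methyl carbon C6. C1 is bonded to C5. C5 and C3 sit with the nitrogen in the three-membered ring.

Now go round. C6-H6 breaks and C3-H3 breaks. H6-H3 forms, and that gives `[H][H]`. C1-C5 breaks, so the four-membered ring opens. C6-C1 rises to a double bond, and C3-C5 rises to a double bond. What remains is `C=C(O)CN1C=C1`, in which the three-membered ring is still closed.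

That makes three bonds to break and one new bond, in the same step. How high is the saddle point above the reactant? And how much does that number move when you change the level of theory while keeping the geometries? Before any energy you need the convention: what follows is electronic energy at B3LYP-D3(BJ)/def2-SVP in the gas phase wherever nothing else is named, with each barrier counted from the minimum at the reactant end of the path.

The calculation gives a barrier of 107.5 kcal/mol in electronic energy above the minimum at the reactant end of the path at B3LYP-D3(BJ)/def2-SVP in the gas phase. What do the other levels say of the same climb? Taking one functional after another, the calculation gives a barrier of 109.7 kcal/mol in electronic energy above the minimum at the reactant end of the path at B3LYP/def2-SVP//B3LYP-D3(BJ)/def2-SVP in the gas phase. Next it gives a barrier of 117.1 kcal/mol in electronic energy above the minimum at the reactant end of the path at M06-2X/def2-TZVP//B3LYP-D3(BJ)/def2-SVP in the gas phase. The third single-point level gives a barrier of 118.0 kcal/mol in electronic energy above the minimum at the reactant end of the path at ωB97M-V/def2-TZVP//B3LYP-D3(BJ)/def2-SVP in the gas phase.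

And where does the path end? For the product side the calculation gives a reaction energy of 73.0 kcal/mol in electronic energy between the minima at the two ends of the path at B3LYP-D3(BJ)/def2-SVP in the gas phase. Leaving the functional as it is, you find a reaction energy of 72.6 kcal/mol in electronic energy between the minima at the two ends of the path at B3LYP/def2-SVP//B3LYP-D3(BJ)/def2-SVP in the gas phase. Then comes a reaction energy of 73.1 kcal/mol in electronic energy between the minima at the two ends of the path at M06-2X/def2-TZVP//B3LYP-D3(BJ)/def2-SVP in the gas phase, and then a reaction energy of 75.8 kcal/mol in electronic energy between the minima at the two ends of the path at ωB97M-V/def2-TZVP//B3LYP-D3(BJ)/def2-SVP in the gas phase.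

Now the shifts in the barrier, in the same order of levels. As the calculation has it, at B3LYP-D3(BJ)/def2-SVP, in electronic energy, the D3(BJ) dispersion term lowers the barrier, counted from the minimum at the reactant end of the path, by 2.2 kcal/mol. What of the change of functional and basis set? In the calculation, going from B3LYP-D3(BJ)/def2-SVP to M06-2X/def2-TZVP//B3LYP-D3(BJ)/def2-SVP, in electronic energy in the gas phase, raises the barrier, counted from the minimum at the reactant end of the path, by 9.6 kcal/mol. Likewise, going from B3LYP-D3(BJ)/def2-SVP to ωB97M-V/def2-TZVP//B3LYP-D3(BJ)/def2-SVP, in electronic energy in the gas phase, raises the barrier, counted from the minimum at the reactant end of the path, by 10.5 kcal/mol.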